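How high is the barrier at the bond between the rings in each of these compounds? I have been looking at compound P, `C(F)(c1c[c:5]([Cl:2])[c:8](-[n:9]2[n:3]c(SC)c([c:4]2[NH2:6])-c2ccncc2)[c:7]([Cl:1])c1)(F)F`, and compound Q, `Brc1c(C)cc(cc1)N[C:10](=O)[c:11]1[c:12]([n:17]oc1C)-[c:13]1[c:16](ccc[c:14]1[Cl:15])Cl`, and I want the answer before we plan the next analogues. The step, each time, is a rotation about the bond that joins two aromatic rings, through the flat form. Start with what the drawings share. In each, the axis joins a benzene ring to an azole ring holding adjacent heteroatoms. They part at the azole end: in compound P the axis leaves a ring nitrogen, N9, of a pyrazole, while in compound Q it leaves a ring carbon, C12, of an isoxazole. The benzene ring of compound P also carries a trifluoromethyl group opposite the axis, and the same position on the benzene ring of compound Q holds a hydrogen. A neural network potential named OrbMol v2 produced energies and coordinates. Take compound P first. Of the four atoms beside the axis of compound P, C4 bears an amino group, N3 is bare, C5 bears a chlorine and C7 bears a chlorine. In the flat form of compound P C4 lines up with C7, and N3 with C5. The twist about N9-C8 of compound P reads 6° at the top, against about 75° at the outset and about 75° at the finish. The pyrazole edge carrying the amino group is the one to watch. Gas-phase electronic energy is meant, counted from the starting form. The path climbs to a saddle point 29.9 kcal/mol above the start for compound P. Each barrier comes from one starting conformer only. At the top, where C4 of compound P meets C7, H6···Cl1 is down to 2.22 Å. On the edge where N3 of compound P faces C5, the closest contact at the top is N3···Cl2 at 2.71 Å. At the outset N9-C8 of compound P is 1.41 Å, at the top 1.43 Å, at the finish 1.41 Å. At the outset the angle N9-C8-C5 of compound P is 121°, at the top 120°, at the finish 121°. The end minus the start of compound P is 0.0 kcal/mol, too little to call one the lower. The potential imitates ωB97M-V in def2-TZVPD. Turn now to the isoxazole. Of the four atoms beside the axis of compound Q, C11 bears an acyl carbon, N17 is bare, C16 bears a chlorine and C14 bears a chlorine. That acyl carbon belongs to an amide whose nitrogen leads to a benzene ring bearing a bromine and a methyl group. In the flat form of compound Q C11 lines up with C14, and N17 with C16. The twist of one ring against the other of compound Q goes from about 90° at the outset to 1° at the top and to about 75° at the finish. The path here crosses a barrier of 21.1 kcal/mol for compound Q. A turn about C10-C11 of compound Q comes with the motion. Where C11 of compound Q passes C14, C10···Cl15 closes to 2.78 Å at the top. Each molecule has one located saddle point here, and more may exist. The end of compound Q lies 3.7 kcal/mol above the start. Compound Q passes over a barrier 8.8 kcal/mol lower than that of compound P. Away from the axis, compound P carries a pyridine ring and a methylthio group, and compound Q carries a methyl group on the isoxazole and the aryl end of the amide arm. These are different molecules, so a gap in barrier need not come from the axis alone.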